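Which number is the barrier of this step, when several can be quoted for one and the same saddle point?

Start with the drawing: `O=C[C:5]([CH:1]=[CH2:4])=[CH2:9].C1CC[C:6](=[S:2])C1>>O=C[C:5]1=[CH:1][CH2:4][C:6]2(CCCC2)[S:2][CH2:9]1`. In the diene, C5 carries the formyl group and is bonded to both C1 and C9. C9 is a methylene end, double-bonded to C5. C4 is the other methylene end, double-bonded to C1. The second molecule is built on a five-membered ring of carbon atoms. Its thiocarbonyl group brings the double bond C6-S2, and C6 is bonded to two ring methylene groups. Two bonds form, C4-C6 and C9-S2. C6-S2 drops to a single bond, as do C4-C1 and C5-C9, while C1-C5 rises to a double bond.

The step drawn here, read from left to right, is a hetero-Diels-Alder reaction of a diene with a thiocarbonyl compound.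

That leaves three questions. How high is the barrier? From which starting point is it counted? And what happens to the number when the method changes?

We begin by fixing the convention: what follows is electronic energy at ωB97M-V/def2-TZVP on geometries from B3LYP-D3(BJ)/def2-SVP in the gas phase, with each barrier counted from the separated molecules, wherever nothing else is named. For this reaction the calculation gives a 12.7 kcal/mol barrier in electronic energy above the separated molecules at ωB97M-V/def2-TZVP//B3LYP-D3(BJ)/def2-SVP in the gas phase.

Now take the starting point. The two partners also form a complex, a minimum at the reactant end of the path, and that minimum can serve as a zero of its own. With the complex as the zero, the step has an 18.2 kcal/mol barrier in electronic energy above the complex of the two partners at ωB97M-V/def2-TZVP//B3LYP-D3(BJ)/def2-SVP in the gas phase.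

How far apart do the two zeros lie on the level used for the geometries? Counted from the complex of the two partners the barrier in electronic energy at B3LYP-D3(BJ)/def2-SVP in the gas phase is 7.0 kcal/mol higher than counted from the separated molecules. Keep basis-set superposition in mind: with a double-zeta basis, partners that sit close use each other's basis functions, so the complex and the saddle point both come out a few kcal/mol too low relative to the separated molecules.

Next, keep the structures and change the method. What does each method give for the same saddle point? On the geometries optimised at B3LYP-D3(BJ)/def2-SVP, the saddle point's and those of the minima on both sides, the barrier in electronic energy above the separated molecules in the gas phase comes to 6.0 kcal/mol at B3LYP-D3(BJ)/def2-SVP, 9.9 kcal/mol at M06-2X/6-311+G(d,p), 11.3 kcal/mol at ωB97X-D/def2-SVP and 12.7 kcal/mol at ωB97M-V/def2-TZVP.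

Take the level of the geometries as the yardstick for the shifts. With B3LYP-D3(BJ)/def2-SVP as the reference, M06-2X/6-311+G(d,p)//B3LYP-D3(BJ)/def2-SVP gives a barrier, counted from the separated molecules, that is 3.9 kcal/mol higher, in electronic energy in the gas phase. Likewise, with B3LYP-D3(BJ)/def2-SVP as the reference, ωB97X-D/def2-SVP//B3LYP-D3(BJ)/def2-SVP gives a barrier, counted from the separated molecules, that is 5.3 kcal/mol higher, in electronic energy in the gas phase.

Where does the step lead once the ring has closed? The path shows a -27.5 kcal/mol reaction energy in electronic energy between the minima at the two ends of the path at B3LYP-D3(BJ)/def2-SVP in the gas phase. The step has a -31.0 kcal/mol reaction energy in electronic energy between the minima at the two ends of the path at ωB97M-V/def2-TZVP//B3LYP-D3(BJ)/def2-SVP in the gas phase.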